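In the reaction `c1ccc([C:1]#[N+:5][S-:3])cc1.C[C:2](C)=[CH2:4]>>C[C:2]1(C)[S:3][N:5]=[C:1](c2ccccc2)[CH2:4]1`, a phenyl ring sits on C1 of the left-hand partner, and C1 is joined by a triple bond to N5, which carries S3. The drawing puts a formal positive charge on N5 and a formal negative charge on S3, so the three-atom chain has a carbon at one terminus and a sulfur at the other. The second partner carries two methyl groups on C2 and two hydrogens on C4, the methylene end of its double bond. The step drawn here, read from left to right, is a 1,3-dipolar cycloaddition of a nitrile sulfide to an alkene.

Two bonds form, C1-C4 and S3-C2. The carbon terminus of the chain joins the methylene end of the alkene, and the sulfur terminus joins the carbon with the two methyl groups. C4-C2 drops to a single bond, and C1-N5, a triple bond on the left, is drawn as a double bond on the right. N5 stands between C1 and S3 in the chain and takes part in neither new bond; in the drawn product it keeps S3 as a single-bonded neighbour. The product is a five-membered ring that holds one sulfur, one nitrogen and three carbons, and it carries no formal charges. The phenyl ring stays on C1, and both methyl groups stay on C2. The drawing leaves open how high the path climbs, where on it the transition state stands, and how far the forming bonds have come there.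

The setting, unless another is named: electronic energy, B3LYP-D3(BJ)/def2-SVP, the gas phase, with a barrier measured from the complex of the two partners. The charges are IAO charges and the bond orders are of Wiberg's kind, in the IAO basis. The path has a single stage. For the atom pairs C1 with C4 and S3 with C2, once 1% of the stretch of the path in which the bonds change lies behind, the electronic energy at B3LYP-D3(BJ)/def2-SVP in the gas phase has come to 8.6 kcal/mol above the complex of the two partners; C1-C4 measures 2.62 Å (bond order 0.05), S3-C2 measures 3.12 Å (0.05).

Where does the transition state lie? 31% of the stretch of the path in which the bonds change lies before the transition state. How high does it stand? The calculation gives a 13.6 kcal/mol barrier above the complex of the two partners, in electronic energy at B3LYP-D3(BJ)/def2-SVP in the gas phase, and beside it a 16.7 kcal/mol barrier above the complex of the two partners, in electronic energy at ωB97M-V/def2-TZVP//B3LYP-D3(BJ)/def2-SVP in the gas phase. How far have the forming bonds come there? Early or late is judged here by the bond orders: on average the two forming bonds have come 26% of their way at the transition state (early under 40%, late over 60%), which makes it early; the place on the way, in per cent of the stretch, is a second measure.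

Turning once more to C1-C4 and S3-C2, once 99% of the stretch of the path in which the bonds change lies behind, the electronic energy at B3LYP-D3(BJ)/def2-SVP in the gas phase has come to 28.2 kcal/mol below the complex of the two partners; C1-C4 measures 1.54 Å (bond order 0.98), S3-C2 measures 2.13 Å (0.83). The path goes on beyond the point at 99% of that stretch: the energy there is still 8.0 kcal/mol above the minimum at the product end of the path. The step comes out with a -36.2 kcal/mol reaction energy between the minima at the two ends of the path, in electronic energy at B3LYP-D3(BJ)/def2-SVP in the gas phase. B3LYP-D3(BJ)/def2-SVP puts this step's reaction energy too high: on the same geometries ωB97M-V/def2-TZVP gives -45.6 kcal/mol.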